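`N#CC[N:7]=[N+:6]=[N-:4].COC(=O)C[C:9]#[CH:3]>>COC(=O)C[c:9]1[n:4][n:6][n:7](CC#N)[cH:3]1`

`N#CC[N:7]=[N+:6]=[N-:4].COC(=O)c1ccc([C:9]#[CH:3])cc1>>COC(=O)c1ccc(-[c:9]2[n:4][n:6][n:7](CC#N)[cH:3]2)cc1`

One class holds both reactions shown: taken from left to right as drawn, either one is a 1,3-dipolar cycloaddition of an azide to an alkyne.

The single change between the two structures is the group on C9: the (methoxycarbonyl)methyl member carries a (methoxycarbonyl)methyl group there, the 4-(methoxycarbonyl)phenyl member a 4-(methoxycarbonyl)phenyl group. On the left-hand side of each reaction stand two molecules. One is the same azide in both members, a chain of N7, N6 and N4 with a cyanomethyl group on N7. The other is a terminal alkyne, with C3 bearing hydrogen and C9 bearing the varied group. On the right-hand side stands one molecule, a triazole, whose five-membered ring runs from C9 through N4, N6, N7 and C3 back to C9. Two bonds are new on that side in both members: N7-C3 and N4-C9. No connection between labelled atoms is gone; C3-C9, a triple bond on the left-hand side, is a ring bond on the right-hand side, and N6-N4 is a ring bond there as well. The changed group sits directly on C9, an atom of the new bond N4-C9. In the (methoxycarbonyl)methyl member a methylene carbon joins C9 to the ester group. In the 4-(methoxycarbonyl)phenyl member a benzene ring joins C9 to the ester group, with the two attachments at opposite ring positions. On the right-hand side the group stands on the ring atom between N4 and C3.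

One definition serves both members: right-hand side less left-hand side, taken between the separate, relaxed molecules of the two sides; which member has the lower, that is the more negative, reaction energy is said only for differences above 1.0 kcal/mol; the same structures, those optimised at B3LYP-D3(BJ)/def2-SVP, are used at both levels; gas phase and electronic energy are common to the four reaction energies. The reaction energies at M06-2X/def2-TZVP are -73.4 kcal/mol (the (methoxycarbonyl)methyl member) and -71.0 kcal/mol (the 4-(methoxycarbonyl)phenyl member): a difference of 2.4 kcal/mol, and the (methoxycarbonyl)methyl member lies lower. At ωB97M-V/def2-TZVP, -76.7 kcal/mol is computed as the reaction energy of the (methoxycarbonyl)methyl member, -74.2 kcal/mol as that of the 4-(methoxycarbonyl)phenyl member; the (methoxycarbonyl)methyl member's reaction energy is the lower of the two, by 2.5 kcal/mol. The difference, the 4-(methoxycarbonyl)phenyl member's reaction energy less the (methoxycarbonyl)methyl member's, is what a formal exchange would cost or give: the 4-(methoxycarbonyl)phenyl member's reaction forwards together with the (methoxycarbonyl)methyl member's backwards. The shifts from M06-2X/def2-TZVP to ωB97M-V/def2-TZVP are -3.3 kcal/mol (the (methoxycarbonyl)methyl member) and -3.2 kcal/mol (the 4-(methoxycarbonyl)phenyl member); that takes the difference from +2.4 kcal/mol to +2.5 kcal/mol: a change of 0.1 kcal/mol. For 697 counted pairs from 504 reactions of the class, the median sizes are 3.5 kcal/mol for the shift of a reaction energy and 0.2 kcal/mol for the change of a difference; in eight pairs out of ten the change stays at 0.4 kcal/mol or less; 469 pairs can be ranked at M06-2X/def2-TZVP, and at ωB97M-V/def2-TZVP the ranking is unchanged in 432, reversed in none and lost, as too close, in 37; this pair is one of the pairs counted for the class. In the case of one more pair from this class, estimate the difference at ωB97M-V/def2-TZVP by the one at M06-2X/def2-TZVP; eight times out of ten the two lie within 0.4 kcal/mol; the ranking is kept in 432 of 469 ranked pairs; one reaction energy alone shifts by 3.5 kcal/mol in the median, at least double the 0.2 kcal/mol of a difference; the accuracy of either level is not what these counts test. For this pair the rule is off by 0.1 kcal/mol, a miss within the 0.4 kcal/mol that covers eight pairs in ten; at M06-2X/def2-TZVP as at ωB97M-V/def2-TZVP, the lower reaction energy belongs to the (methoxycarbonyl)methyl member.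

How often such an estimate holds was counted on some computed cases of the class; for further cases it may hold less often.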